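I start from the drawing: `COC(=O)[N+:5](=[O:7])[O-:1].C[CH:8]=[CH2:6]>>COC(=O)[N:5]1[O:7][CH2:6][C@@H:8](C)[O:1]1`. N5 carries the ester group and two oxygens, O7 and O1. N5 has a formal plus charge and O1 a formal minus. C8 carries the methyl group. C6 is a bare methylene end. O7-C6 forms and O1-C8 forms. C6-C8 drops to a single bond, and so does O7-N5. The product ring has five atoms: N5, O7, C6, C8 and O1. The ester group stays on N5.

As drawn, from left to right, this step is a 1,3-dipolar cycloaddition of a nitro compound to an alkene.

How hard should this be? The forecaster reasoned that delocalisation would hold the nitro unit together. It expected that bending this unit would cost energy before any new bond paid anything back. The forecaster judged the electronic match poor and the alkene unactivated. A reluctant dipole and a mild partner should mean a hard climb.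

And the balance? The forecaster reasoned that two pi bonds would be traded for two carbon-oxygen single bonds. It expected the weak nitrogen-oxygen framework and the lost delocalisation to take back part of that gain. The step should still end downhill.

I commit to a convention now. What follows is electronic energy at ωB97M-V/def2-TZVP on geometries from B3LYP-D3(BJ)/def2-SVP in the gas phase wherever nothing else is named, with each barrier counted from the separated molecules.

For this saddle point the calculation gives a 22.8 kcal/mol barrier in electronic energy above the separated molecules at ωB97M-V/def2-TZVP//B3LYP-D3(BJ)/def2-SVP in the gas phase. As to that climb, the blind forecast of 27.0 kcal/mol for the barrier in electronic energy above the separated molecules at ωB97M-V/def2-TZVP//B3LYP-D3(BJ)/def2-SVP in the gas phase came out 4.2 kcal/mol too high.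

From where do I count? Counted from the complex of the two partners the barrier in electronic energy at B3LYP-D3(BJ)/def2-SVP in the gas phase is 7.2 kcal/mol higher than counted from the separated molecules. Keep basis-set superposition in mind: with a double-zeta basis, partners that sit close use each other's basis functions, so the complex and the saddle point both come out a few kcal/mol too low relative to the separated molecules.

I return to the level I began with. There the climb comes out as a 28.2 kcal/mol barrier in electronic energy above the complex of the two partners at ωB97M-V/def2-TZVP//B3LYP-D3(BJ)/def2-SVP in the gas phase.

Next I keep the geometries and change the level. On the geometries optimised at B3LYP-D3(BJ)/def2-SVP, the saddle point's and those of the minima on both sides, the barrier in electronic energy above the separated molecules in the gas phase comes to 16.5 kcal/mol at B3LYP-D3(BJ)/def2-SVP, 14.3 kcal/mol at B3LYP-D3(BJ)/6-31G(d), 20.5 kcal/mol at B3LYP-D3(BJ)/def2-TZVP, 19.5 kcal/mol at PBE0-D3(BJ)/def2-TZVP and 22.8 kcal/mol at ωB97M-V/def2-TZVP.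

I take the shifts one at a time. Set against B3LYP-D3(BJ)/def2-SVP, B3LYP-D3(BJ)/6-31G(d)//B3LYP-D3(BJ)/def2-SVP lowers the barrier, counted from the separated molecules, by 2.2 kcal/mol, both in electronic energy in the gas phase. Next, set against B3LYP-D3(BJ)/def2-SVP, B3LYP-D3(BJ)/def2-TZVP//B3LYP-D3(BJ)/def2-SVP raises the barrier, counted from the separated molecules, by 3.9 kcal/mol, both in electronic energy in the gas phase. Finally, set against B3LYP-D3(BJ)/def2-SVP, PBE0-D3(BJ)/def2-TZVP//B3LYP-D3(BJ)/def2-SVP raises the barrier, counted from the separated molecules, by 3.0 kcal/mol, both in electronic energy in the gas phase.

Now I go to where the step leads. The path shows a reaction energy in electronic energy between the minima at the two ends of the path at B3LYP-D3(BJ)/def2-SVP in the gas phase that comes to -10.0 kcal/mol. It also shows a reaction energy in electronic energy between the minima at the two ends of the path at ωB97M-V/def2-TZVP//B3LYP-D3(BJ)/def2-SVP in the gas phase that comes to -16.3 kcal/mol. The two sides give a reaction energy in electronic energy between the separate, relaxed molecules of the two sides at ωB97M-V/def2-TZVP//B3LYP-D3(BJ)/def2-SVP in the gas phase that comes to -21.6 kcal/mol. The blind forecast of -15.0 kcal/mol for the reaction energy in electronic energy between the separate, relaxed molecules of the two sides at ωB97M-V/def2-TZVP//B3LYP-D3(BJ)/def2-SVP in the gas phase came out 6.6 kcal/mol too high.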